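Bonds to make in `FC(F)(F)[C:8]#[N+:3][O-:7].C/[N:2]=[CH:9]/CC(F)(F)F>>C[N:2]1[C:8](C(F)(F)F)=[N:3][O:7][C@H:9]1CC(F)(F)F`: C8-N2 and O7-C9; bonds to break outright: none. As drawn, from left to right, this step is a 1,3-dipolar cycloaddition of a nitrile oxide to an imine.

On the left sits trifluoroacetonitrile oxide, `[O-:7][N+:3]#[C:8]C(F)(F)F`. Its C8 carries a trifluoromethyl group and a triple bond to N3, and N3 carries O7. Mind the formal charges in this molecule: plus on N3, minus on O7. Next to it stands the imine, `C/[N:2]=[CH:9]/CC(F)(F)F`. Here N2 bears a methyl group and a double bond to C9, while C9 bears one hydrogen and a methylene group that ends in a trifluoromethyl group. As drawn, the methyl group and that methylene group lie trans across the double bond.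

On the right there is one neutral molecule, `C[N:2]1[C:8](C(F)(F)F)=[N:3][O:7][C@H:9]1CC(F)(F)F`, with a ring of five atoms: N2, C8, N3, O7 and C9. The new bond C8-N2 joins the nitrile oxide carbon to the imine nitrogen. The new bond O7-C9 joins the oxygen to the imine carbon. N2-C9 drops to a single bond, and N2 ends up with three single bonds: to the methyl carbon, to C8 and to C9. C8-N3 is a triple bond on the left and a double bond in the ring. Neither formal charge is left on the product side. C9 is a stereocentre in the product, bonded to O7, N2, a hydrogen and the methylene carbon, and the product is drawn as one enantiomer.

Electronic energies in the gas phase are used throughout; one set of geometries, optimised at B3LYP-D3(BJ)/def2-SVP, serves both levels; by reaction energy is meant the difference between the separate, relaxed molecules of the two sides. The reaction energy of this step is -45.1 kcal/mol at B3LYP-D3(BJ)/def2-SVP, -49.5 kcal/mol at ωB97M-V/def2-TZVP; that is a shift of -4.4 kcal/mol. In this class, with 74 steps counted, the median shift is -4.7 kcal/mol, with eight of ten between -6.1 kcal/mol and -3.9 kcal/mol; this step, one of those counted, lies inside that span. On a further step of the class, take 4.7 kcal/mol off its reaction energy at B3LYP-D3(BJ)/def2-SVP to estimate the one at ωB97M-V/def2-TZVP, usually to within 1.4 kcal/mol, that span's farthest reach from its median; the margin tells how well the one level can stand in for the other in this class, not how accurate either is. Worked on this step, -45.1 kcal/mol less 4.7 kcal/mol makes -49.8 kcal/mol, against -49.5 kcal/mol at ωB97M-V/def2-TZVP, a gap of 0.3 kcal/mol, inside the margin.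

How often such an estimate holds was counted on some computed cases of the class; for further cases it may hold less often.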